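The bonds of the step `[H]/N=[C:6](\[N:4](N)N)[N:5](C)[C:3](=C)N>>C[N:5]=[C:6]=N.C=[C:3](N)[N:4](N)N` change in a ring of four reacting atoms at the saddle point: N4, C3, N5 and C6. Sorted by what happens to the bonds, this step stands with steps that start from one molecule, from a public data set, recomputed at one level, in which likewise a carbon-nitrogen bond forms, two carbon-nitrogen bonds break and a carbon-nitrogen single bond becomes a double bond. The class takes in which changing bonds share an atom and leaves out all else in a structure; in size the members go up to 10 non-hydrogen atoms.

The reactant, `[H]/N=[C:6](\[N:4](N)N)[N:5](C)[C:3](=C)N`, is a single acyclic molecule built around C6, a carbon with three nitrogen neighbours. One of these is an imine nitrogen, doubly bonded to C6 and bearing one hydrogen. Another is N4, joined to C6 by a single bond and bearing two amino groups. The remaining neighbour is N5, a tertiary nitrogen with single bonds to C6, to C3 and to a methyl group. C3 is an alkene carbon: it has a double bond to a terminal methylene group, a single bond to N5 and a single bond to an amino group. N4 and C3 share no bond in the reactant, and the chain between them runs through C6 and N5. In the step, N4-C3 forms as a new carbon-nitrogen single bond. N5-C3 breaks, N4-C6 breaks, and the one molecule becomes two. N5-C6 rises to a double bond. In the product `C[N:5]=[C:6]=N`, a carbodiimide, C6 has double bonds to two nitrogens, the imine nitrogen and N5, and N5 now bears the methyl group and C6 alone. In the product `C=[C:3](N)[N:4](N)N`, the new feature is N4-C3: C3 bears N4 in place of N5, beside its amino group and its methylene group.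

One level throughout, B3LYP-D3(BJ)/def2-SVP, geometries and harmonic frequencies included; 298.15 K, an ideal gas at 1 atm; in this class one molecule passes through the saddle point; each barrier is taken from the minimum at the reactant end of the path. A free energy of activation holds more than the electronic barrier: the changes in zero-point energy and thermal enthalpy, and the entropy change times minus the temperature. The electronic barrier of this step, 64.1 kcal/mol, becomes 60.9 kcal/mol in free energy: the correction amounts to -3.2 kcal/mol. -1.9 kcal/mol is the median correction over 156 of the class's steps, and -3.6 kcal/mol to -0.6 kcal/mol holds four in five of them; the step told here lies inside that range. Taking 1.9 kcal/mol off the electronic barrier of each of these steps gave the one in free energy to within 1.7 kcal/mol in at least four cases in five: the margin to keep. Checked on this step itself: 62.2 kcal/mol from the rule, 60.9 kcal/mol from the calculation, a distance of 1.3 kcal/mol, inside the margin.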